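Which bonds have to be made, and which change, between which labelled atoms, in the step `COC(=O)C[C:4]#[N+:2][S-:7].CO[CH:9]=[CH2:6]>>COC(=O)C[C:4]1=[N:2][S:7][C@@H:9](OC)[CH2:6]1`?

As drawn, from left to right, this step is a 1,3-dipolar cycloaddition of a nitrile sulfide to an alkene.

C4-C6 and S7-C9 have to be made, and both are new on the product side. The two reactants are the nitrile sulfide `COC(=O)C[C:4]#[N+:2][S-:7]`, whose chain ends in C4, N2 and S7, and the alkene `[CH2:6]=[CH:9]OC`, whose two alkene carbons are C6 and C9. Of the two possible pairings, the drawing joins the sulfur end S7 to the methoxy-bearing carbon C9, and C4 to the methylene end C6. C6-C9, drawn double in the alkene, drops to a single bond. C4-N2 is drawn triple in the nitrile sulfide and double in the product `COC(=O)C[C:4]1=[N:2][S:7][C@@H:9](OC)[CH2:6]1`. No pair of bonded atoms comes apart as drawn. The nitrile sulfide carries a formal plus charge on N2 and a formal minus charge on S7, and the product is drawn with neither charge. The atoms C4, N2, S7, C9 and C6 make up a five-membered ring in the product. At C4 sits a methylene group bearing the methyl ester. C9 carries the methoxy group and is drawn as a stereocentre in the product, with one configuration. C6 bears two hydrogens on both sides.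

A reaction energy here is the product side's energy less the reactant side's, taken between the separate, relaxed molecules of the two sides; geometries, harmonic frequencies and energies are all computed at B3LYP-D3(BJ)/def2-SVP in the gas phase; throughout this class two molecules become one. This step has an electronic reaction energy of -45.9 kcal/mol; with zero-point energy it stands at -42.6 kcal/mol: a correction of +3.3 kcal/mol. Every vibration keeps some energy even at absolute zero, its zero-point energy; where two molecules join, part of their translation and rotation turns into new vibrations, which add to the product side's zero-point energy. Leaving the class aside and counting all 22,029 computed steps in which two molecules become one, none larger than 28 non-hydrogen atoms, the correction has a median of +4.5 kcal/mol, and four in five lie between +3.4 kcal/mol and +5.6 kcal/mol; without a class to go by, the estimate is the electronic reaction energy plus 4.5 kcal/mol, give or take 1.1 kcal/mol. That count is mostly of cycloadditions, though, and a whole class of any kind can lie outside its margin. Narrowed to this class (792 counted steps) the median correction is +3.8 kcal/mol and four in five fall between +3.3 kcal/mol and +4.6 kcal/mol; this step lies at the lower end of that range. The reaction energy with zero-point energy of a further step of this class is estimated by its electronic reaction energy plus 3.8 kcal/mol, the margin being 0.8 kcal/mol, as far as that range reaches from the median; the margins told here describe the correction's spread, not the reaction energy's accuracy. On this step, by the count of molecules alone, -45.9 kcal/mol plus 4.5 kcal/mol gives -41.4 kcal/mol, 1.2 kcal/mol from the computed -42.6 kcal/mol: outside the count's margin of 1.1 kcal/mol. By the class's rule the estimate is -45.9 kcal/mol plus 3.8 kcal/mol, or -42.1 kcal/mol: a gap of 0.5 kcal/mol to the computed -42.6 kcal/mol, inside that rule's margin of 0.8 kcal/mol; the nearer estimate is the class's. On the same geometries the more reliable ωB97M-V/def2-TZVP gives this step an electronic reaction energy of -53.5 kcal/mol.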